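`C[CH2:5][OH:4].COc1cccc([C:7](C(F)F)=[O:3])c1>>C[CH:5]=[O:4].COc1cccc([C@H:7](C(F)F)[OH:3])c1`

`C[CH2:5][OH:4].COc1ccccc1[C:7](C(F)F)=[O:3]>>C[CH:5]=[O:4].COc1ccccc1[C@H:7](C(F)F)[OH:3]`

Each of the two reactions drawn here, read from left to right, is an uncatalysed transfer of two hydrogens from an alcohol to a carbonyl group.

The single change between the two structures is the position of the methoxy group on the aromatic ring of the ketone. In the 3-methoxyphenyl member, one ring carbon stands between the ring carbon that carries the methoxy group and the ring carbon bonded to C7; in the 2-methoxyphenyl member, these two ring carbons are directly bonded to each other. The ring itself is attached to C7, an atom that acquires a bond in the reaction. The methoxy group stands on the ring, off the reacting atoms in both members, and its oxygen takes part in none of the bonds that form or break. Every other atom is drawn alike in the two reactions. The alcohol is ethanol: C5 carries H5 and the oxygen O4, and O4 carries H4. The ketone has C7 as its carbonyl carbon, double-bonded to O3 and bearing a difluoromethyl group as well as the ring. In both members, H5-C7 and H4-O3 form, while H5-C5 and O4-H4 break. C5-O4 rises to a double bond and C7-O3 drops to a single bond. The products are acetaldehyde, which holds C5 and O4, and a secondary alcohol in which C7 carries the former H5, the hydroxyl group of O3 and the former H4, the difluoromethyl group and the methoxyphenyl ring, drawn with a defined configuration at C7.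

The zero of both barriers is the separated molecules; both media are asked on one set of geometries, optimised in the gas phase; no lower barrier is named where the two lie within 1.0 kcal/mol; the kind of energy and the level stay the same throughout: electronic energy, at B3LYP-D3(BJ)/def2-SVP.

In the gas phase one finds a barrier of 18.8 kcal/mol for the 3-methoxyphenyl member and of 15.9 kcal/mol for the 2-methoxyphenyl member, a gap of 2.9 kcal/mol with the 2-methoxyphenyl member as the lower.

For the 3-methoxyphenyl member the barrier in a conductor-like polarizable continuum model of acetonitrile is 20.5 kcal/mol, for the 2-methoxyphenyl member it is 19.7 kcal/mol, a gap of 0.8 kcal/mol: too close to call.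

The 3-methoxyphenyl member's barrier moves by +1.7 kcal/mol from the gas phase to the conductor-like model of acetonitrile, the 2-methoxyphenyl member's by +3.8 kcal/mol; taken as the 2-methoxyphenyl member's barrier less the 3-methoxyphenyl member's, the gap is -2.9 kcal/mol in the gas phase and -0.8 kcal/mol in the conductor-like model of acetonitrile, a move of 2.1 kcal/mol.

Over 250 counted pairs, made of 226 reactions of this class, by size, the median move is 2.4 kcal/mol for a barrier and 0.4 kcal/mol for a gap, and eight gaps of ten move by 0.9 kcal/mol or less; the order that is called in the gas phase, in 136 pairs, stands in the conductor-like model of acetonitrile in 111, is turned round in none and is too close to call in 25; the count holds this pair too.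

If a further pair of this class is in question, carry the gap over from the gas phase to the conductor-like model of acetonitrile unchanged and allow 0.9 kcal/mol, which covers eight cases of ten; a barrier by itself moves by 2.4 kcal/mol in the median, at least twice as far as a gap (0.4 kcal/mol); what is counted is how the change of medium carries through a pair, not the error of the continuum model.

This pair's own move of the gap, 2.1 kcal/mol, lies beyond the 0.9 kcal/mol of eight in ten; and the order that is called in the gas phase cannot be called in the conductor-like model of acetonitrile.

How often such an estimate holds was counted on some computed cases of the class; for further cases it may hold less often.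

Outside that comparison, on the same geometries, the more reliable ωB97M-V/def2-TZVP gives gas-phase barriers of 27.7 kcal/mol for the 3-methoxyphenyl member and 24.6 kcal/mol for the 2-methoxyphenyl member.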